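`C[C:9](C)=[CH:6]/[C:8](C)=[CH:4]\C`

Start with what hangs on the chain. C9 carries two methyl groups, and its neighbour C6 carries only a hydrogen. C8 carries one methyl group, and C4 at the far end carries one methyl group and one hydrogen. What I see on paper is a chain of four carbons, C9, C6, C8 and C4, with methyl groups hung along it: a double bond between C9 and C6, another between C8 and C4, and a single bond between C6 and C8 in the middle.

The reaction as drawn is `C[C:9](C)=[CH:6]/[C:8](C)=[CH:4]\C>>C[C:9]1(C)[CH:6]=[C:8](C)[C@H:4]1C`.

The arrow joins one molecule to one molecule, with no reagent drawn, and both sides hold the same eight carbons. The product as drawn has a four-membered ring. Walking round it from C9 one passes C6, C8 and C4 and comes back to C9. The two methyl groups stay on C9, which now has four carbon neighbours, and C4 becomes a stereocentre with its methyl group and its hydrogen. The methyl group on C8 now sits on the ring double bond, and the hydrogen on C6 sits on the other carbon of that double bond.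

Only one bond forms, C9-C4, and none breaks. The others change order: C9-C6 drops to a single bond, C8-C4 drops to a single bond, and C8-C6 rises to a double bond.

From the drawings alone, the closure was expected to be uphill. The forecaster reasoned that a four-membered ring with a double bond inside should be less stable than the open conjugated chain. The forecaster expected the methyl groups at the two ends to push the barrier up, and it expected the pair on C9 to pull it back somewhat. It guessed a figure for the barrier as well. The forecaster concluded that an uphill step should have a late transition state. That state should look like the product, with C9 and C4 already close. A single passage was expected, with no intermediate on the way.

Three things are worth asking of the calculation: how high the top is, where it lies along the path, and whether anything stops on the way.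

Unless something else is named, an energy here is an electronic energy at B3LYP-D3(BJ)/def2-SVP in the gas phase, and a barrier is counted from the minimum at the reactant end of the path. The charges are IAO charges and the bond orders are of Wiberg's kind, in the IAO basis.

On the way up, the gap between the two ends of the chain is what I look at. 24% into the stretch of the path in which the bonds change, the electronic energy at B3LYP-D3(BJ)/def2-SVP in the gas phase stands at 40.4 kcal/mol above the minimum at the reactant end of the path; C9-C4 is 2.52 Å long (bond order 0.21).

Where along the path does the top of the climb sit? The transition state lies at 52% of the stretch of the path in which the bonds change.

And how high is that top? Here the calculation finds a barrier of 49.1 kcal/mol in electronic energy above the minimum at the reactant end of the path at B3LYP-D3(BJ)/def2-SVP in the gas phase. Beside it stands a barrier of 51.0 kcal/mol in electronic energy above the minimum at the reactant end of the path at ωB97M-V/def2-TZVP//B3LYP-D3(BJ)/def2-SVP in the gas phase.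

The blind forecast of 42.0 kcal/mol for the barrier in electronic energy above the minimum at the reactant end of the path at B3LYP-D3(BJ)/def2-SVP in the gas phase lies 7.1 kcal/mol under the calculated value. As to the place of that top on the path, the blind forecast that the transition state would be late does not hold: judged by how far the bond changes have come, the transition state is central. The forecast that the path would run in one stage holds: the path has a single stage.

Past the top, the same two carbons are the ones to watch. 97% into the stretch of the path in which the bonds change, the electronic energy at B3LYP-D3(BJ)/def2-SVP in the gas phase stands at 26.5 kcal/mol above the minimum at the reactant end of the path; C9-C4 is 1.75 Å long (bond order 0.88).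

At 97% of that stretch the path is not yet at its end: the energy there lies 17.3 kcal/mol above the minimum at the product end of the path. The calculation gives a 9.2 kcal/mol reaction energy in electronic energy between the minima at the two ends of the path at B3LYP-D3(BJ)/def2-SVP in the gas phase.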